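How high is the barrier of this step, and from where is it counted?

Begin with the drawing: `CCC(=O)[C:8](=[CH2:4])[CH2:9][N+:6](C)(C)[O-:3]>>CCC(=O)[C:8]([CH2:4][O:3][N:6](C)C)=[CH2:9]`. On the left, C8 carries the ketone group, is double-bonded to the methylene end C4 and is also bonded to C9. C9 is bonded to N6, which bears two methyl groups and the oxide oxygen O3. N6 carries a formal positive charge and O3 a formal negative one. Reading both sides, C4-O3 forms and C9-N6 breaks, while C4-C8 drops to a single bond and C8-C9 rises to a double bond.

As drawn, from left to right, this step is a [2,3]-Meisenheimer rearrangement of an allylic amine oxide.

The forecaster reasoned that the oxide oxygen would attack an electrophilic carbon at C4. It expected the ketone to take up the negative character developing at C8. The ketone should therefore lower the barrier against an allylic amine oxide with no ketone. The forecaster reasoned that the separated charges and the weak nitrogen-oxygen bond left the reactant high in energy. It expected the neutral product with its strong carbon-oxygen single bond to lie below the reactant.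

Now to the height itself. Energies are given in electronic energy at ωB97M-V/def2-TZVP//B3LYP-D3(BJ)/def2-SVP in the gas phase and a barrier is counted from the reactant at its lowest located minimum, unless something else is named. For this step the calculation gives a 17.3 kcal/mol barrier above the reactant at its lowest located minimum, in electronic energy at ωB97M-V/def2-TZVP//B3LYP-D3(BJ)/def2-SVP in the gas phase. The blind forecast of 15.0 kcal/mol for the barrier in electronic energy above the reactant at its lowest located minimum at ωB97M-V/def2-TZVP//B3LYP-D3(BJ)/def2-SVP in the gas phase was 2.3 kcal/mol too low.

The path also has a minimum of its own at its reactant end, and a barrier can be counted from there. This second count comes to a 16.6 kcal/mol barrier above the minimum at the reactant end of the path, in electronic energy at ωB97M-V/def2-TZVP//B3LYP-D3(BJ)/def2-SVP in the gas phase.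

Next, keep the structures and change the level of theory. With the saddle point and the minima on both sides kept as optimised at B3LYP-D3(BJ)/def2-SVP, the barrier in electronic energy above the reactant at its lowest located minimum in the gas phase comes to 10.0 kcal/mol at B3LYP-D3(BJ)/def2-SVP, 10.0 kcal/mol at B3LYP-D3(BJ)/6-31G(d), 17.1 kcal/mol at M06-2X/6-311+G(d,p), 13.2 kcal/mol at PBE0-D3(BJ)/def2-TZVP and 17.3 kcal/mol at ωB97M-V/def2-TZVP. Now take the level of the geometries as the yardstick. For a change of basis set alone, from B3LYP-D3(BJ)/def2-SVP to B3LYP-D3(BJ)/6-31G(d)//B3LYP-D3(BJ)/def2-SVP the barrier, counted from the reactant at its lowest located minimum, moves by 0.0 kcal/mol: the two values count as about the same; both barriers are in electronic energy in the gas phase. Turning to another functional, with B3LYP-D3(BJ)/def2-SVP as the reference, M06-2X/6-311+G(d,p)//B3LYP-D3(BJ)/def2-SVP gives a barrier, counted from the reactant at its lowest located minimum, that is 7.1 kcal/mol higher, in electronic energy in the gas phase. A third comparison is this one: with B3LYP-D3(BJ)/def2-SVP as the reference, PBE0-D3(BJ)/def2-TZVP//B3LYP-D3(BJ)/def2-SVP gives a barrier, counted from the reactant at its lowest located minimum, that is 3.2 kcal/mol higher, in electronic energy in the gas phase.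

Last comes the medium, which the calculation varies over two solvents and two continuum models. The barrier, counted from the reactant at its lowest located minimum, rises by 4.2 kcal/mol on the way from the gas phase into a conductor-like polarizable continuum model of acetonitrile, at B3LYP-D3(BJ)/def2-SVP, in electronic energy. With the second model of that solvent, the barrier, counted from the reactant at its lowest located minimum, rises by 3.1 kcal/mol on the way from the gas phase into the SMD (solvation model based on density) continuum model of acetonitrile, at B3LYP-D3(BJ)/def2-SVP, in electronic energy. Moving to the other solvent, the barrier, counted from the reactant at its lowest located minimum, rises by 2.1 kcal/mol on the way from the gas phase into a conductor-like polarizable continuum model of toluene, at B3LYP-D3(BJ)/def2-SVP, in electronic energy. Its second model completes the comparison: the barrier, counted from the reactant at its lowest located minimum, rises by 1.1 kcal/mol on the way from the gas phase into the SMD (solvation model based on density) continuum model of toluene, at B3LYP-D3(BJ)/def2-SVP, in electronic energy.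

Where does the step lead? The step has a reaction energy that comes to -10.6 kcal/mol between the reactant and the product, each at its lowest located minimum, in electronic energy at ωB97M-V/def2-TZVP//B3LYP-D3(BJ)/def2-SVP in the gas phase. The blind forecast of -30.0 kcal/mol for the reaction energy in electronic energy between the reactant and the product, each at its lowest located minimum at ωB97M-V/def2-TZVP//B3LYP-D3(BJ)/def2-SVP in the gas phase was 19.4 kcal/mol too low. The path has a reaction energy that comes to -9.3 kcal/mol between the minima at the two ends of the path, in electronic energy at ωB97M-V/def2-TZVP//B3LYP-D3(BJ)/def2-SVP in the gas phase. The same path also has a reaction energy that comes to -12.8 kcal/mol between the minima at the two ends of the path, in electronic energy at B3LYP-D3(BJ)/def2-SVP in the gas phase.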